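A: The step as drawn is `CCCc1c([O-])nc2ccc(Cl)cc2c1[S@+:2](C1CCCCC1)[O-:5].C[CH2:4][Br:8]>>CCCc1c([O-])nc2ccc(Cl)cc2c1[S@+:2](C1CCCCC1)[O:5][CH2:4]C.[Br-:8]`. O5-C4 forms and C4-Br8 breaks. In the substrate, O5 is bonded to S2 and carries a formal negative charge, while S2 carries a formal positive one. In the bromoethane, C4 bears Br8. In the product, O5 bears the ethyl group and has lost its formal charge, and Br8 stands alone as bromide. The propyl group, the chlorine, the cyclohexyl group and the second oxygen, with its formal negative charge, appear unchanged on both sides. As drawn, the step is a substitution of halide by an anion.

B: So the structures give us two bonds to watch. How high is the barrier between the two sides? And does one saddle point carry only one number?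

A: To fix terms, the zero is the isolated molecules, in gas-phase electronic energy, unless said otherwise. Both energies and geometries were taken from OrbMol v2 (a neural network potential). The calculation gives this step a barrier that comes to 18.1 kcal/mol in electronic energy above the separate molecules. A single starting conformer stands behind the barrier.

B: What does the move to another kind of energy do to that number?

A: On the scale of free energy (Grimme's treatment of low modes, 298 K, 1 atm), the barrier from the separated molecules lies 12.4 kcal/mol above its value in electronic energy. The step then has a barrier that comes to 30.5 kcal/mol in free energy above the separated molecules.

B: What does the phrase "low modes after Grimme" mean?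

A: Each vibration's entropy is placed between that of a harmonic oscillator and that of a free rotor, the softer vibrations lying closer to the rotor, while zero-point energy and enthalpy stay harmonic.

B: Can the same saddle point be counted from somewhere else?

A: Yes: from the complex of the two partners the electronic barrier is 8.5 kcal/mol higher than from the isolated molecules. That count gives a barrier that comes to 26.6 kcal/mol in electronic energy above the partners' complex.

B: And the free energy on that count?

A: There the step has a barrier that comes to 26.4 kcal/mol in free energy above the two partners' complex. The potential aims to copy ωB97M-V in def2-TZVPD.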